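`C[NH:2][NH:9][CH:3](O)[CH2:5]C`

Groups at the reacting atoms, for my own reference: C3 carries a hydroxyl group, one hydrogen and an ethyl group joined through its methylene carbon C5, and its nitrogen neighbour N9 carries one hydrogen. The other nitrogen, N2, carries a methyl group and the hydrogen H2. Drawn out, the step is `C[NH:2][NH:9][CH:3](O)[CH2:5]C>>C/[N:2]=[NH+:9]/[CH-:3]O.C[CH3:5]`. This step is classed by the bonds that change in it: a carbon-hydrogen bond forms, a carbon-carbon bond breaks, a hydrogen-nitrogen bond breaks and a nitrogen-nitrogen single bond becomes a double bond; the other members are steps that start from one molecule, taken from a public data set and computed anew, that share this pattern. In the steps of one class the same bonds change and the same ones share an atom; the members have at most 10 non-hydrogen atoms.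

The reactant `C[CH2:5][CH:3](O)[NH:9][NH:2]C` is a single open chain: methyl, N2, N9, C3, C5, methyl. Two bonds break, N2-H2 and C3-C5. One bond forms, C5-H2, and it joins the hydrogen taken from N2 to the carbon taken from C3. One molecule gives two. One product is ethane, `C[CH3:5]`, made up of C5, its methyl group and H2. The other product, `C/[N:2]=[NH+:9]/[CH-:3]O`, is what remains of the chain, from the methyl group on N2 through to C3. What is new in it is the nitrogen-nitrogen double bond. N2 now bears the methyl group and no hydrogen, N9 bears its hydrogen and a formal positive charge, and C3 bears the hydroxyl group, one hydrogen and a formal negative charge.

Both barriers count from the minimum at the reactant end of the path, at B3LYP-D3(BJ)/def2-SVP, with geometries and harmonic frequencies of that level, as an ideal gas at 298.15 K and 1 atm; in this class one molecule passes through the saddle point. To the electronic barrier are added the changes in zero-point energy and thermal enthalpy and the entropy term, which is minus the temperature times the change in entropy. This step has an electronic barrier of 64.2 kcal/mol; in free energy it stands at 58.8 kcal/mol: a correction of -5.4 kcal/mol. A lone molecule gives up neither its translation nor much of its rotation on the way up, so the entropy term stays small: -0.4 kcal/mol. 51 of this class's steps give a median correction of -5.5 kcal/mol; their middle four fifths span -6.5 kcal/mol to -4.6 kcal/mol; the step told here lies inside that range. A margin of 1.0 kcal/mol around the electronic barrier less 5.5 kcal/mol took in at least four in five of these steps: keep it for a further step. Here: 58.7 kcal/mol with the median correction, 58.8 kcal/mol by the calculation: 0.1 kcal/mol apart, inside the margin. B3LYP-D3(BJ)/def2-SVP puts this step's electronic barrier too low: on the same geometries ωB97M-V/def2-TZVP gives 71.3 kcal/mol.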